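`C/[CH:3]=[C:5](/O)[C:1](=O)[CH2:6]N`

In this reaction one carbon-carbon bond forms, C6-C3, and one breaks, C6-C1; which other reactions change the same two bonds, and what do they tell about this one before its own saddle point is looked at? The reactant `C/[CH:3]=[C:5](/O)[C:1](=O)[CH2:6]N` carries C6 as a methylene group that bears the amino group and is bonded to the ketone carbon C1. C1 is bonded to C5, which holds a hydroxyl group and is drawn with a double bond to C3, the carbon that bears the methyl group. In the product `C[C@H:3]([C:5](O)=[C:1]=O)[CH2:6]N` the methylene carbon C6 sits on C3. The C5-C3 bond drops to a single bond, and the C1-C5 bond rises to a double bond, so that C1 ends as the central carbon of a ketene unit. The aminomethyl group thus moves from one end of the chain C1, C5, C3 to the other end, and the reacting atoms C6, C1, C5 and C3 form a ring of four atoms at the transition state. What do the members of the class share?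

What makes these reactions one class: C6-C3 forms, C6-C1 breaks, and C1-C5 and C5-C3 change their bond order; one reactant molecule; the RGD1 data set, computed anew at B3LYP-D3(BJ)/def2-SVP. Nothing else is shared by rule. The numbers of the class are counted over 55 of the reactions of this class from the RGD1 data set that we have computed anew, each with a path of our own that joins its two ends.

Geometry comes before energy. How stretched is the breaking bond at the saddle points that were counted? The spread runs from a 10th-percentile C6-C1 length of 1.76 Å at the transition states of the class through a median C6-C1 length of 1.94 Å to a 90th-percentile C6-C1 length of 2.33 Å. For the forming bond, the short end of the spread is marked by a 10th-percentile C6-C3 length of 1.73 Å. What do these statistics give when they are turned on the present case? For the breaking bond, the class card's estimate of 1.94 Å for C6-C1 at the transition state, made without this reaction, came out 0.37 Å too short. For the forming bond, the class card's estimate of 1.95 Å for C6-C3 at the transition state, made without this reaction, came out 0.53 Å too short. The optimised saddle point of this reaction has lengths of 2.48 Å for C6-C3 and 2.31 Å for C6-C1 at the transition state. Which of the two bonds to the migrating carbon has changed further there? A word on the yardstick is needed: by bond order is meant the Wiberg bond order in the IAO basis, at B3LYP-D3(BJ)/def2-SVP. On that yardstick, at the transition state, C6-C3 is less advanced than C6-C1. As for the place of the saddle point along the path, this is a central transition state.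

How high is the climb? A convention is fixed beforehand: what follows is electronic energy at ωB97M-V/def2-TZVP on geometries from B3LYP-D3(BJ)/def2-SVP in the gas phase wherever nothing else is named, with each barrier counted from the minimum at the reactant end of the path. The anchor is a median barrier of the class of 66.0 kcal/mol in electronic energy above the minimum at the reactant end of the path. The upper part of the spread is marked by a 90th-percentile barrier of the class of 89.3 kcal/mol. How trustworthy is a median as a forecast for a single member? The test by omission yields a mean absolute error of 13.1 kcal/mol for the card's own estimate of the barrier in electronic energy (the median of the other members), each member left out in turn. For the present reaction, the class card's estimate of 65.7 kcal/mol for the barrier in electronic energy above the minimum at the reactant end of the path at ωB97M-V/def2-TZVP//B3LYP-D3(BJ)/def2-SVP in the gas phase, made without this reaction, came out 27.3 kcal/mol too low. The calculation on the reaction itself finds a barrier of 93.0 kcal/mol in electronic energy above the minimum at the reactant end of the path at ωB97M-V/def2-TZVP//B3LYP-D3(BJ)/def2-SVP in the gas phase. Where does the ketene product lie relative to the reactant? The two ends of the path are separated by a reaction energy of 19.9 kcal/mol in electronic energy between the minima at the two ends of the path at ωB97M-V/def2-TZVP//B3LYP-D3(BJ)/def2-SVP in the gas phase.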